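`COCC[C@:7]1([Cl:9])[N:6]=[N:8]1`

A: One group is swapped and everything else stays. On C7 of the three-membered ring sits a methylene carbon, and that methylene carries either a methoxymethyl or a trifluoromethoxy group. The methoxymethyl member reacts as `COCC[C@:7]1([Cl:9])[N:6]=[N:8]1>>COCC[C:7][Cl:9].[N:6]#[N:8]`, the trifluoromethoxy member as `FC(F)(F)OC[C@@:7]1([Cl:9])[N:6]=[N:8]1>>FC(F)(F)OC[C:7][Cl:9].[N:6]#[N:8]`.

B: Where does the swapped group sit relative to the atoms that react?

A: Further off. C7-N6 and C7-N8 break, C7 keeps Cl9 and its chain, and N6 and N8 leave as `N#N`. The methylene is the neighbour of C7, and the swapped group stands one bond beyond that methylene, on no reacting atom.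

B: Then three questions stand open. How high is the barrier in each member? How long is each of the two breaking bonds at the saddle point? Where does the step end?

A: For the energies here, barriers are counted from the reactant at its lowest located minimum; unless something else is named they are given in electronic energy, in the gas phase, at ωB97M-V/def2-TZVP//B3LYP-D3(BJ)/def2-SVP. In the calculation, going from the trifluoromethoxy member to the methoxymethyl member raises the barrier in electronic energy above the reactant at its lowest located minimum at ωB97M-V/def2-TZVP//B3LYP-D3(BJ)/def2-SVP in the gas phase by 4.3 kcal/mol, from 31.4 kcal/mol to 35.7 kcal/mol.

B: Now the transition states, one bond at a time. The group hangs on the chain at C7, and both breaking bonds start from C7. Start with C7-N6: how long is it in each member?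

A: C7-N6 at the transition state of the methoxymethyl member, 1.76 Å, is shorter than that bond at the transition state of the trifluoromethoxy member, 2.06 Å.

B: And C7-N8, the other bond leaving C7?

A: C7-N8 at the transition state of the methoxymethyl member, 2.08 Å, is longer than that bond at the transition state of the trifluoromethoxy member, 1.76 Å.

B: Lengths are one measure. How far have the two breaking bonds come, and how evenly do they change?

A: Bond orders are Wiberg bond orders in the IAO basis, at B3LYP-D3(BJ)/def2-SVP. On that measure, the two members are about the same in the mean share of their change in bond order that the two breaking bonds have made and the synchronicity, all at the transition state. Along the path, the transition state is central in both members.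

B: Where does each member end up, once the nitrogen molecule has gone and the carbene stands alone?

A: At the end of the step, the reaction energy in electronic energy between the separate, relaxed molecules of the two sides at ωB97M-V/def2-TZVP//B3LYP-D3(BJ)/def2-SVP in the gas phase for the trifluoromethoxy member, 5.5 kcal/mol, is lower than that for the methoxymethyl member, 8.3 kcal/mol.

B: What does the level used for the geometries give for the two barriers?

A: For that comparison, the barrier in electronic energy above the reactant at its lowest located minimum at B3LYP-D3(BJ)/def2-SVP in the gas phase for the trifluoromethoxy member, 31.8 kcal/mol, is lower than that for the methoxymethyl member, 34.1 kcal/mol.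

B: Does the barrier go along with the C7-N8 distance at the transition state in this pair?

A: In this pair the lower barrier in electronic energy above the reactant at its lowest located minimum at ωB97M-V/def2-TZVP//B3LYP-D3(BJ)/def2-SVP in the gas phase goes with the shorter C7-N8 distance at the transition state.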